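Which bonds have to be made and broken in `C[C:6](=[CH2:4])/[CH:2]=[CH:9]/C>>C[C:6]1=[CH:2][CH:9](C)[CH2:4]1`, with C9, C4, C6 and C2 as the reacting atoms? What changes in this step is this: a carbon-carbon bond forms, a carbon-carbon single bond becomes a double bond and two carbon-carbon double bonds become single bonds; the class of this step holds steps that start from one molecule, taken from a public data set and computed anew, that share one pattern of such changes with it. The class takes in which changing bonds share an atom and leaves out all else in a structure; in size the members go up to 10 non-hydrogen atoms.

What is the starting molecule? It is an open-chain diene in which four carbons stand in a row: C4, C6, C2, C9. C4 is a terminal methylene, joined by a double bond to C6. C6 carries a methyl group and is joined by a single bond to C2. C2 bears one hydrogen and is joined by a double bond, drawn trans, to C9, which bears one hydrogen and a methyl group.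

Which bonds change? The two ends of the row are joined: C9-C4 forms. C6-C4 drops to a single bond, C2-C9 drops to a single bond, and C6-C2 rises to a double bond. No bond between these atoms is severed.

What is new in the product? The cyclobutene `C[C:6]1=[CH:2][CH:9](C)[CH2:4]1` has a four-membered carbon ring with its one double bond between C6 and C2. C6 bears a methyl group and C2 one hydrogen; C9 is a saturated carbon with a methyl group and one hydrogen, and C4 is a saturated methylene.

The two barriers are taken from the minimum at the reactant end of the path; one level serves throughout, B3LYP-D3(BJ)/def2-SVP in the gas phase, for geometries and harmonic frequencies too; in this class one molecule passes through the saddle point. Zero-point energy is what a molecule's vibrations keep at absolute zero; a barrier takes in its change from starting point to saddle point. This step's barrier goes from 42.5 kcal/mol in electronic energy to 41.1 kcal/mol with zero-point energy: by -1.4 kcal/mol. 344 steps counted for the class: a median correction of -1.3 kcal/mol, four in five between -1.8 kcal/mol and -0.8 kcal/mol; this step's correction lies inside that range. With 1.3 kcal/mol taken off, the electronic barrier met the barrier with zero-point energy within 0.5 kcal/mol in at least four of five counted steps; the same serves for a further step of the class. Applied here the rule yields 41.2 kcal/mol, the calculation 41.1 kcal/mol; that leaves 0.1 kcal/mol, which is inside the margin.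

How often such an estimate holds was counted on some computed cases of the class; for further cases it may hold less often.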